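Here is the step on the board: `CCC(=O)c1ccc[n:7][c:8]1[N:2]=[N+:9]=[N-:1]>>CCC(=O)c1ccc[n:7]2[c:8]1[n:2][n:9][n:1]2`.

We have to make N7-N1, the one bond that forms outright, and as drawn nothing breaks. For the other bonds in play we speak of order, and the bond orders are of Wiberg's kind, in the IAO basis. C8-N2 and N9-N1 are the two whose order changes. The step drawn here, read from left to right, is an azide-tetrazole ring closure.

Let us read the left side slowly. The six-membered ring holds N7 and C8 as neighbours. C8 carries the azide chain, in the sequence N2, N9, N1, with N1 at its free end; N9 bears the formal positive charge and N1 the formal negative one. The ring carbon next to C8 on the other side carries the propanoyl group, and that group stands outside the list of changing bonds. N7 has no bond to the chain on the left. On the right, N1 is joined to N7, so the chain and the ring atoms N7 and C8 make a new ring. The right side as drawn has a five-membered ring fused to the six-membered ring, and it carries no formal charges.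

So what do we want from the path? Where along the stretch of bond change does the transition state lie? How much of N7-N1 is there at that moment? How high is the climb? And once the top is behind us, where does the energy stand relative to the two ends? We fix the convention now: barriers are counted from the minimum at the reactant end of the path; unless something else is named they are given in electronic energy, in the gas phase, at B3LYP-D3(BJ)/def2-SVP.

We begin with the position of the saddle point. The transition state comes at 44% of the stretch of the path in which the bonds change, and judged by how far the bond changes have come, the transition state is early. At that saddle point we look at the gap between N7 and N1. At 44% of the stretch of the path in which the bonds change the electronic energy at B3LYP-D3(BJ)/def2-SVP in the gas phase is 19.0 kcal/mol above the minimum at the reactant end of the path, with N7-N1 at 2.02 Å (bond order 0.41). For the climb as a whole, the calculation gives a 19.0 kcal/mol barrier in electronic energy above the minimum at the reactant end of the path at B3LYP-D3(BJ)/def2-SVP in the gas phase, and beside it stands an 18.9 kcal/mol barrier in electronic energy above the minimum at the reactant end of the path at ωB97M-V/def2-TZVP//B3LYP-D3(BJ)/def2-SVP in the gas phase.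

How many stages does the bond change run through? Along the path the bonds change in one stage.

Next we follow the new bond beyond the saddle point. At which point of the stretch has N7-N1 covered the midpoint of its change? N7-N1 reaches half of its change at 60% of the stretch of the path in which the bonds change.

Now we go to the closing part of the stretch, and again the thing to watch is the gap between N7 and N1. At 96% of the stretch of the path in which the bonds change the electronic energy at B3LYP-D3(BJ)/def2-SVP in the gas phase is 3.6 kcal/mol above the minimum at the reactant end of the path, with N7-N1 at 1.45 Å (bond order 1.07). The point at 96% of that stretch is not the path's end: its energy stands 4.5 kcal/mol above the minimum at the product end of the path. We close on a reaction energy of -0.9 kcal/mol in electronic energy between the minima at the two ends of the path at B3LYP-D3(BJ)/def2-SVP in the gas phase.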